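Here is what the forecaster saw, and you start from the same place: `C(=O)(N)CNc1c(Br)c(=O)n(-c2ccccc2)[n:5]c1.[Br:7][CH2:9]C=C>>c1(c(c(=O)n([n+:5](c1)[CH2:9]C=C)-c1ccccc1)Br)NCC(=O)N.[Br-:7]`. The forecaster reasoned that two neutral partners would have to become an ion pair. As drawn, the step is an SN2 attack on an alkyl halide by the ring nitrogen of a pyridine-type ring. Read the labels with me. N5 is the ring nitrogen next to the nitrogen that carries the phenyl group, C9 is the methylene carbon of the allyl group, and Br7 is the bromine on C9. N5-C9 forms and C9-Br7 breaks. Call the ring compound the substrate and its partner the allyl bromide.

What could hold this step back? The forecaster expected the separation of charge to be paid for inside the transition state. The forecaster judged N5 a poor nucleophile because the ring carbonyl and the ring bromine should draw electron density away. And what could help? It reasoned that the vinyl group should stabilise C9 at the saddle, and bromide should leave readily. The forecaster weighed both sides and guessed a figure for the barrier. What about the shape? The forecaster expected C9-Br7 to be strongly stretched because charge separation would cost energy and the nucleophile would be weak. The forecaster expected N5-C9 to stay clearly longer than a finished bond. It guessed a length for each of the two.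

Now you can set all that beside the calculation. The source of both energies and geometries is OrbMol v2, a neural network potential. One convention comes with it: gas-phase free energy (low modes after Grimme, 1 atm and 298 K) is meant, measured from the complex of the two partners, save where noted.

How large is the barrier? The computation returns a 43.1 kcal/mol barrier. The blind forecast of 30.0 kcal/mol for the barrier proved 13.1 kcal/mol too low. The barrier belongs to one starting conformer.

Next, a note on two further quantities: GFN2-xTB supplied charges and Wiberg bond orders. Where does the charge go? The substrate has given up charge at the transition state, and the allyl bromide has taken up charge at the saddle point. How far have the two bonds changed? You find a bond order of 0.54 for N5-C9 at the saddle and a bond order of 0.26 for C9-Br7.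

Now the lengths, and take the bond that breaks to begin with: you read C9-Br7 measuring 1.96 Å at the path's reactant end and C9-Br7 measuring 2.69 Å in the transition structure. The guess of 2.55 Å for C9-Br7 lay 0.14 Å too short. And the bond that forms? Here the structures give an N5-C9 separation of 1.49 Å in the path's last minimum and N5-C9 measuring 1.80 Å at the saddle point. The guess of 2.02 Å for N5-C9 lay 0.22 Å too long. The potential stands in for ωB97M-V in def2-TZVPD.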